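Take the two rings as drawn, `C[C:1]1=[C:3]([N+](=O)[O-])[CH2:7][S:9](=O)(=O)[CH2:4]1` and `C[C:1]1=[C:3](F)[CH2:7][S:9](=O)(=O)[CH2:4]1`. Each has five ring atoms: C1, C3, C7, S9 and C4. S9 carries two oxygens and is bonded to both C4 and C7, C1 bears a methyl group, and C1 and C3 share the double bond. What has been changed? Only the group on C3: a nitro group in one member, a fluoro group in the other. Where does that group sit relative to the reacting atoms? Write out the step for the nitro member: `C[C:1]1=[C:3]([N+](=O)[O-])[CH2:7][S:9](=O)(=O)[CH2:4]1>>C[C:1]([C:3]([N+](=O)[O-])=[CH2:7])=[CH2:4].O=[S:9]=O`. C7-S9 and C4-S9 break, sulfur dioxide leaves, C7-C3 and C1-C4 rise to double bonds, and C3-C1 drops to a single bond. The group stands on a carbon with two ring bonds that change order, right next to C7, one of the two carbons that part from S9.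

What would you guess from the structures alone? The forecaster reasoned that a nitro group on C3 would extend conjugation into the forming diene. It argued, mistakenly, that charge gathering on C7 would spread onto the nitro oxygens; in fact the nitro group stands on the middle carbon of the allyl unit, and resonance carries such charge only to C1. It thought that the fluoro group would offer the transition state no such help. The forecaster concluded that the nitro member would have the lower barrier, and it guessed a size for the gap.

Energies are given in electronic energy at ωB97M-V/def2-TZVP//B3LYP-D3(BJ)/def2-SVP in the gas phase, unless something else is named, and a barrier is counted from the reactant at its lowest located minimum. On the order of the two barriers, the blind forecast that the nitro member would have the lower barrier does not hold: the barrier in electronic energy above the reactant at its lowest located minimum at ωB97M-V/def2-TZVP//B3LYP-D3(BJ)/def2-SVP in the gas phase for the nitro member, 35.0 kcal/mol, is higher than that for the fluoro member, 33.9 kcal/mol. Turning to the gap, the blind forecast of 4.0 kcal/mol for the gap by which the nitro member would lie below the other, both barriers taken in electronic energy above the reactant at its lowest located minimum at ωB97M-V/def2-TZVP//B3LYP-D3(BJ)/def2-SVP in the gas phase, came out 5.1 kcal/mol too large. In the calculation, the barrier in electronic energy above the reactant at its lowest located minimum at ωB97M-V/def2-TZVP//B3LYP-D3(BJ)/def2-SVP in the gas phase of the nitro member lies 1.1 kcal/mol above that of the fluoro member. With the method that gave the geometries, the barrier in electronic energy above the reactant at its lowest located minimum at B3LYP-D3(BJ)/def2-SVP in the gas phase for the fluoro member, 20.0 kcal/mol, and that for the nitro member, 21.0 kcal/mol, are about the same.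

Now open each transition state. Before you read the bonds, one convention: the bond orders are of Wiberg's kind, in the IAO basis and the charges are IAO charges, at B3LYP-D3(BJ)/def2-SVP. The changed group stands next to C7, and the bond to ask about is C7-S9, with its partner C4-S9. C7-S9 and C4-S9 are about equally far along at the transition state of the nitro member. How far have the two come on average? The mean share of their change in bond order that the two breaking bonds have made at the transition state of the nitro member, 58%, is larger than that at the transition state of the fluoro member, 52%. The transition state is central in both members. And how evenly do the bonds change? The synchronicity at the transition state of the nitro member, 0.99, is larger than that at the transition state of the fluoro member, 0.93. Where does the step end? The reaction energy in electronic energy between the separate, relaxed molecules of the two sides at ωB97M-V/def2-TZVP//B3LYP-D3(BJ)/def2-SVP in the gas phase for the nitro member, 19.0 kcal/mol, is higher than that for the fluoro member, 15.1 kcal/mol.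

What about the atoms that part company? The two members are about the same in the charge on C4 and the charge on S9, all at the transition state. That leaves C7, neighbour of the changed carbon: the charge on C7 at the transition state of the fluoro member, -0.39 e, is more negative than that at the transition state of the nitro member, -0.31 e. Does the charge on C7 go along with the barrier here?

In this pair the lower barrier in electronic energy above the reactant at its lowest located minimum at ωB97M-V/def2-TZVP//B3LYP-D3(BJ)/def2-SVP in the gas phase goes with the more negative charge on C7 at the transition state.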